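`C/[N:2]=[CH:3]/[C:4](O)=[CH:8]\N`

A methyl group sits on N2, a hydroxyl group on C4 and an amino group on C8 in the step `C/[N:2]=[CH:3]/[C:4](O)=[CH:8]\N>>C[N:2]1[CH:3]=[C:4](O)[C@H:8]1N`. The steps of its class are taken from two public data sets and computed anew: those in which the same pattern of bonds between the same elements forms, breaks and changes in order.

What is the reactant? It is an open chain of four reacting atoms in the order N2, C3, C4, C8, with a double bond between N2 and C3 and another between C4 and C8. The single bond C4-C3 joins these two double bonds. One end of the chain is an imine, with its nitrogen N2 bearing the methyl group. The other double bond is at once an enol and an enamine, with the hydroxyl group on C4 and the amino group on C8. C3 and C8 each bear one hydrogen, and no atom carries a formal charge.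

Which atoms meet? The two ends of the chain do. C8-N2 forms as a new bond. One molecule goes in and one comes out, no bond breaks, and every hydrogen stays on its atom.

What becomes of the bonds of the chain? C4-C8 drops to a single bond. C4-C3 rises to a double bond. N2-C3 drops to a single bond. At the saddle point the reacting atoms form a ring of four atoms.

What is new in the product? `C[N:2]1[CH:3]=[C:4](O)[C@H:8]1N` is a four-membered ring with one double bond in it, between C3 and C4, and the hydroxyl group stands on that double bond. C8 now bears two nitrogens, N2 and its amino group, and it is a stereocentre as drawn.

Geometries from B3LYP-D3(BJ)/def2-SVP; on them electronic energies in the gas phase, barriers from the minimum at the reactant end of the path. Between M06-2X/def2-TZVP and ωB97M-V/def2-TZVP this step's barrier moves by -1.8 kcal/mol: from 53.1 kcal/mol to 51.3 kcal/mol. That move has a median of -1.6 kcal/mol in its class (261 steps computed alike) and runs from -2.2 kcal/mol to -1.2 kcal/mol in eight of ten: this step lies inside that span. The barrier at M06-2X/def2-TZVP with the class's median added came within 0.6 kcal/mol of the barrier at ωB97M-V/def2-TZVP in eight of ten or more of these steps: allow for as much on a next step of the class. For this step too the sum came within the allowance: 51.5 kcal/mol, 0.2 kcal/mol from its barrier at ωB97M-V/def2-TZVP; taken as it is, the barrier at M06-2X/def2-TZVP misses that at ωB97M-V/def2-TZVP by 1.8 kcal/mol; this step is itself among the 261 steps counted.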